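`COC(=O)C[C@:7]12O[C@H:3]([CH:6]=[CH:2]1)[C:5](C(F)(F)F)=[C:9]2C(F)(F)F>>COC(=O)C[c:7]1o[cH:3][c:5](C(F)(F)F)[c:9]1C(F)(F)F.[CH:2]#[CH:6]`

`Fc1cccc([C@:7]23O[C@H:3]([CH:6]=[CH:2]2)[C:5](C(F)(F)F)=[C:9]3C(F)(F)F)c1>>Fc1cccc(-[c:7]2o[cH:3][c:5](C(F)(F)F)[c:9]2C(F)(F)F)c1.[CH:2]#[CH:6]`

The two reactions drawn here belong to one class: read from left to right, each is a retro-Diels-Alder loss of an alkyne from a 7-oxanorbornadiene to a furan.

Single change between the two structures: the group on C7. The (methoxycarbonyl)methyl member carries a methylene there, which links C7 to a methyl ester; the 3-fluorophenyl member carries a benzene ring bonded straight to C7, with fluorine meta to that bond. Everything else in the two reactants is identical. Each is a bicycle with two bridgehead carbons, C7 and C3, and three bridges between them: the ring oxygen, the C6-C2 double bond and the C9-C5 double bond. C3 carries a hydrogen, and C5 and C9 each carry a trifluoromethyl group. C7 is bonded to C2 and C9, and C3 is bonded to C6 and C5.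

The bond changes are the same in both members: C7-C2 breaks and C3-C6 breaks. The changed group sits directly on C7, an atom that loses a bond. With those two bonds gone, the C6-C2 bridge is cut out of the bicycle. C7, C9, C5, C3 and the oxygen remain as one five-membered ring. In that ring, drawn with alternating bonds, C7-C9 and C5-C3 rise to double bonds and C9-C5 drops to a single bond; in the bridge that is cut out, C6-C2 rises to a triple bond. The products of each member are acetylene, made up of C2 and C6, and a furan with the varied group on C7, next to the oxygen.

All barriers here come from one level, B3LYP-D3(BJ)/def2-SVP, in the gas phase; the zero of both barriers is the reactant at its lowest located minimum; both kinds of energy rest on the geometries computed at B3LYP-D3(BJ)/def2-SVP, and the harmonic frequencies are computed there too; at 1.0 kcal/mol or less a gap counts as too close to call; a free energy here means 298.15 K and an ideal gas at 1 atm for every molecule.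

The (methoxycarbonyl)methyl member's barrier stands at 36.2 kcal/mol and the 3-fluorophenyl member's at 34.0 kcal/mol in electronic energy: the two lie 2.2 kcal/mol apart, and the 3-fluorophenyl member has the lower barrier.

For the (methoxycarbonyl)methyl member the barrier in free energy is 31.5 kcal/mol, for the 3-fluorophenyl member it is 31.3 kcal/mol: the two lie 0.2 kcal/mol apart, too close to call.

With the change of the kind of energy the (methoxycarbonyl)methyl member's barrier moves by -4.7 kcal/mol and the 3-fluorophenyl member's by -2.7 kcal/mol; taken as the 3-fluorophenyl member's barrier less the (methoxycarbonyl)methyl member's, the gap is -2.2 kcal/mol in electronic energy and -0.2 kcal/mol in free energy, a move of 2.0 kcal/mol.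

Across 202 counted pairs of 157 reactions in this class, 3.7 kcal/mol is the median size of a barrier's move and 0.2 kcal/mol that of a gap's; eight of ten gaps move by 0.5 kcal/mol or less; among the 95 pairs with a called gap in electronic energy the order is the same in free energy for 82, the other way round for none and too close to call for 13; this pair is one of those counted.

Should a further pair of this class come up, take the gap in electronic energy as the estimate of the gap in free energy, usually to within 0.5 kcal/mol; a single barrier is another matter: its median move, 3.7 kcal/mol, is at least twice the gap's, 0.2 kcal/mol; these numbers are on the change of the kind of energy alone, not on how true the harmonic treatment is.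

Here the gap moves by 2.0 kcal/mol, which is beyond the allowance of 0.5 kcal/mol; and the order that is called in electronic energy cannot be called in free energy.

How often such an estimate holds was counted on some computed cases of the class; for further cases it may hold less often.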